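The bonds to make in `[CH:7]#[N+:4][CH2-:1].CC(=O)c1ccc([C:9]#[C:5]C)cc1>>CC(=O)c1ccc([C:9]2=[C:5](C)[CH:7]=[N:4][CH2:1]2)cc1` are C7-C5 and C1-C9, and each joins a carbon of one molecule to a carbon of the other. Every atom of the two starting molecules stays in the product, and no bond is drawn as cut in two. C5-C9 goes from a triple bond to a double bond as drawn.

Take the ylide partner, `[CH:7]#[N+:4][CH2-:1]`. It is a chain of three heavy atoms. C7 carries one hydrogen and is triply bonded to N4, N4 bears the formal plus charge, and C1 is a methylene end with the formal minus charge. Hydrogens are all that this molecule carries on its two end carbons, C7 and C1, and these two ends take up the new bonds, with N4 as the atom between them.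

The other partner is `CC(=O)c1ccc([C:9]#[C:5]C)cc1`, an alkyne with a different group on each end. C5 carries a methyl group. C9 carries a benzene ring, and at the para position of that ring stands an acetyl group, whose ketone is drawn the same on both sides of the arrow. The reacting carbons are thus a methyl-bearing one and an aryl-bearing one.

As drawn, from left to right, this step is a 1,3-dipolar cycloaddition of a nitrile ylide to an alkyne.

The product is `CC(=O)c1ccc([C:9]2=[C:5](C)[CH:7]=[N:4][CH2:1]2)cc1`, and it holds a five-membered ring of four carbons and one nitrogen. Walk round that ring from the aryl-bearing carbon. C9 is doubly bonded to C5, and C5 holds its methyl group and is bonded to C7. C7 keeps its one hydrogen and is doubly bonded to N4. N4 is singly bonded to C1, and C1, still a methylene carbon, closes the ring on C9. The pairing as drawn therefore puts the ylide's hydrogen-bearing carbon C7 on the methyl-bearing C5, and the methylene end C1 on the aryl-bearing C9. The formal charges of the ylide are gone in the product, which is neutral at every atom. The acetyl group and the methyl group come through as drawn, on the aryl ring and on the new ring respectively.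

What remains to ask is how far C7-C5 and C1-C9 have got at the saddle point of this step.

Energies are electronic, at B3LYP-D3(BJ)/def2-SVP in the gas phase, counted from the complex of the two partners; how far a bond has come means the share made of its change in Wiberg bond order between the path's two ends. 11.9 kcal/mol up to the saddle point, -84.5 kcal/mol from end to end of the path. The saddle point in numbers: C7-C5 2.31 Å (bond order 0.26) and C1-C9 2.58 Å (bond order 0.17). On the mean the two forming bonds have come 20% of their way at the saddle point; the 207 steps of its class computed alike show a median of 19%, eight of ten between 16% and 20%: this step lies at the upper edge of that span, within a point of its end. Of these steps the half with a reaction energy of -86.8 kcal/mol or under has its saddle points at a median of 18%, the other half at 19%: within a point of each other: in this class the two halves do not part; this step is of the less downhill half. Three classes, computed alike and ordered by their median reaction energies, each with that median and, behind it, the median of how far the bonds have come at its saddle points: this step's own class, 207 steps: -86.8 kcal/mol, 19%; 170 steps of the kind a loss of carbon dioxide from a beta-lactone ([2+2] cycloreversion to an alkene): -14.9 kcal/mol, 59%; 224 steps of the kind a retro-Diels-Alder loss of an alkyne from a 7-oxanorbornadiene to a furan: +11.2 kcal/mol, 60%. On a next step of this step's class allow for 3 points to either side of the class's median: eight of ten or more of its steps lie within that.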